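In `C[N+:10](=[CH2:5])[CH-:9]/[C:4](C)=[C:7](/C(F)F)[CH3:1]>>C[N:10]([CH3:5])/[CH:9]=[C:4](/C)[C:7](C(F)F)=[CH2:1]`, the hydrogen H1 sits on C1, a methyl carbon attached to C7. C7 also carries a difluoromethyl group and is double-bonded to C4, which bears a further methyl group. C4 is joined to C9, and C9 to N10. N10 carries a methyl group of its own and the formal positive charge, C9 carries the formal negative charge, and N10 is double-bonded to the methylene carbon C5.

The step drawn here, read from left to right, is a [1,6] shift of hydrogen from a methyl group, cis to the dipole on the far carbon of the vinyl group, to the methylene end of a vinyl azomethine ylide, giving an N-methyl-1-aminodiene.

One bond forms, H1-C5, and one breaks, H1-C1. As drawn, C1-C7 rises to a double bond, C7-C4 drops to a single bond, C4-C9 rises to a double bond and N10-C5 drops to a single bond.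

What does the structure between the two carbons look like? The calculation locates a transition state with a single imaginary frequency of 829i cm-1. The optimised structure has 1.51 Å for H1-C5 and 1.27 Å for H1-C1 at the transition state. The two ends of the path have H1-C1 at 1.11 Å at the reactant end of the path and H1-C5 at 1.11 Å at the product end of the path.

The bond orders are of Wiberg's kind, in the IAO basis and the charges are IAO charges, at B3LYP-D3(BJ)/def2-SVP. How far has each of the two bonds to H1 come? The transition state carries a bond order of 0.35 for H1-C5 at the transition state and a bond order of 0.58 for H1-C1. In terms of progress, H1-C5 stands at 34% of its change in bond order, and H1-C1 stands at 36% of its change in bond order. Is one of them further on? H1-C1 and H1-C5 are about equally far along at the transition state, with a synchronicity of 0.98 at the transition state.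

What of the bonds along the chain between C1 and C5? The saddle point has a bond order of 1.27 for C1-C7 at the transition state and a bond order of 1.41 for C4-C9. The chain also holds a bond order of 1.39 for C7-C4 and a bond order of 1.26 for N10-C5.

What charge does H1 carry on its way? The calculation has a charge of 0.13 e on H1 at the reactant end of the path and a charge of 0.13 e on H1 at the transition state. And the two carbons that exchange it? For C1 the values are a charge of -0.39 e on C1 at the reactant end of the path and a charge of -0.36 e on C1 at the transition state, and for C5 they are a charge of -0.31 e on C5 at the reactant end of the path and a charge of -0.28 e on C5 at the transition state.

Where between reactant and product does the transition state lie? The saddle point is early, and on average the two forming and breaking bonds stand at 35% of their change in bond order at the transition state. How many stages does the path have? The path runs in one stage.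

How high is the climb, and where does the step end? What follows is electronic energy at ωB97M-V/def2-TZVP on geometries from B3LYP-D3(BJ)/def2-SVP in the gas phase, with each barrier counted from the reactant at its lowest located minimum, wherever nothing else is named. The climb comes out as a 7.6 kcal/mol barrier at ωB97M-V/def2-TZVP//B3LYP-D3(BJ)/def2-SVP in the gas phase, in electronic energy, above the reactant at its lowest located minimum. The step ends with a -23.2 kcal/mol reaction energy at ωB97M-V/def2-TZVP//B3LYP-D3(BJ)/def2-SVP in the gas phase, in electronic energy, between the reactant and the product, each at its lowest located minimum.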